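How close can someone come to the barrier and transition state of this step from the structures alone?

We have one attempt to check, so let us begin with what the forecaster could see, and what not. It had the two structures, the bonds that change, the level of theory and the medium, and it had none of the calculation's numbers. This is the step it looked at: `O=[C:5]1[CH:8]=[C:6](Cl)[C@@H:4]1Oc1ccccc1>>O=[C:5]=[CH:8]/[C:6](Cl)=[CH:4]/Oc1ccccc1`.

As drawn, from left to right, this step is an electrocyclic ring opening of a cyclobutenone to a vinylketene.

Read the drawing with me. The reactant is a four-membered ring. In that ring, C5 carries the carbonyl oxygen, C6 carries the chlorine and C4 carries the phenoxy group, while C8 lies between C5 and C6. On the right the ring is open. C5-C4 breaks, C5-C8 rises to a double bond, C6-C4 rises to a double bond, and C8-C6 drops to a single bond. C5 ends up with two double bonds, one to its oxygen and one to C8.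

The forecaster reasoned that the oxygen on C4 would feed a lone pair into C4 as C5-C4 stretched. The forecaster pictured that oxygen rotating outward, away from the forming ketene. It reasoned that this stabilization should lower the barrier. The forecaster thought that the carbonyl at C5 would make the opening easier as well. The chlorine on C6 was thought to perturb the shifting double bond only mildly. The forecaster expected an early transition state, because C5-C4 should not need to stretch very far before that stabilization took hold. The forecaster guessed one figure for the barrier and one for C5-C4 at the transition state.

Now we can take the calculation one item at a time. Energies come first, and their convention needs stating once: what follows is electronic energy at ωB97M-V/def2-TZVP on geometries from B3LYP-D3(BJ)/def2-SVP in the gas phase wherever nothing else is named, with each barrier counted from the reactant at its lowest located minimum. The climb to the saddle point comes out as a barrier in electronic energy above the reactant at its lowest located minimum at ωB97M-V/def2-TZVP//B3LYP-D3(BJ)/def2-SVP in the gas phase that comes to 24.3 kcal/mol. The blind forecast of 24.0 kcal/mol for the barrier in electronic energy above the reactant at its lowest located minimum at ωB97M-V/def2-TZVP//B3LYP-D3(BJ)/def2-SVP in the gas phase lies 0.3 kcal/mol under the calculated value and counts as a hit.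

The two ends of the step can be set side by side as well, and for them the calculation has a reaction energy in electronic energy between the separate, relaxed molecules of the two sides at ωB97M-V/def2-TZVP//B3LYP-D3(BJ)/def2-SVP in the gas phase that comes to -0.8 kcal/mol.

Next comes the breaking bond in the optimised structures. In the ring it begins as C5-C4 measuring 1.58 Å at the reactant end of the path, and the stretched bond then appears as C5-C4 measuring 2.10 Å at the transition state. The forecast of 2.05 Å for C5-C4 is 0.05 Å shorter than the calculated value and counts as a hit.

What remains is the position of the saddle point along the path, and for that we need bond orders. Charges are IAO charges and bond orders are Wiberg bond orders in the IAO basis, at B3LYP-D3(BJ)/def2-SVP. The breaking bond appears as C5-C4 with a bond order of 0.40 at the transition state. C5-C4 has covered 57% of the way to its product bond order. Around the rest of the ring one finds C5-C8 with a bond order of 1.33, C6-C4 with a bond order of 1.26 and C8-C6 with a bond order of 1.39. The blind forecast that the transition state would be early does not hold: the saddle point is central.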